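`C=CC[N:7]=[N+:9]=[N-:6].C[C:1]1=[CH:4]C1`

The ring of atoms in which the bonds change at the saddle point has five members, N7, N9 and N6 from one molecule and C1 and C4 from the other, and the step that closes it is drawn as `C=CC[N:7]=[N+:9]=[N-:6].C[C:1]1=[CH:4]C1>>C=CC[N:7]1[N:9]=[N:6][C@:1]2(C)C[C@H:4]12`. As drawn, from left to right, this step is a 1,3-dipolar cycloaddition of an azide to an alkene.

The azide is `C=CC[N:7]=[N+:9]=[N-:6]`, allyl azide: a chain of three nitrogen atoms, N7, N9 and N6, with the allyl group on N7. N9 and N6 carry no substituent, and as drawn N9 bears the formal positive charge and N6 the formal negative charge. The alkene is `C[C:1]1=[CH:4]C1`, a methylcyclopropene. Its double bond, C1-C4, lies inside a three-membered ring, and the third atom of that ring is a methylene carbon joined to both C1 and C4. C1 bears the methyl group and C4 a single hydrogen, so the two alkene carbons are substituted differently.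

Two bonds form in this step. N7-C4 is a new bond between the nitrogen that bears the allyl group and the carbon that bears the hydrogen. N6-C1 is a new bond between the end nitrogen of the chain and the carbon that bears the methyl group. N7-N9 drops to a single bond, and C4-C1 drops to a single bond. N9-N6 is drawn as a double bond on both sides of the reaction, and the formal charges of the azide are absent from the product as drawn.

The product is `C=CC[N:7]1[N:9]=[N:6][C@:1]2(C)C[C@H:4]12`. Its five-membered ring, N7, N9, N6, C1 and C4, shares the C1-C4 bond with the three-membered ring. C1 now carries N6, the methyl group, the ring methylene and C4; C4 carries N7, the hydrogen, the ring methylene and C1. N7 keeps the allyl group, and the terminal double bond of that group stands in the product as it stands in the azide, outside the bonds that change.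

How far a bond has come means the share that it has made of its change in Wiberg bond order between the path's two ends; energies are electronic, at B3LYP-D3(BJ)/def2-SVP, in the gas phase, counted from the complex of the two partners. The barrier comes to 14.9 kcal/mol, the reaction energy to -48.3 kcal/mol. The saddle point has N7-C4 at 2.21 Å (bond order 0.27) and N6-C1 at 2.27 Å (bond order 0.26). At the saddle point the two forming bonds have come 25% of their way on the mean; its class, 434 steps computed alike, has a median of 35%, with eight of ten from 26% to 39%: this step lies at the lower edge of that span, within a point of its end. Up to a reaction energy of -21.0 kcal/mol, their median, these steps make up the more downhill half, with saddle points at a median of 34%; the other half at 37%: in this class the bonds have come less far at the saddle points of the more downhill steps; this step is of the more downhill half. The 87 classes computed alike, cut in three by their median reaction energies: in the most downhill third (-107.9 kcal/mol to -31.5 kcal/mol) the classes' saddle points lie at a median of 27%, in the middle third at 39%, in the third at the uphill end (-9.5 kcal/mol to +39.7 kcal/mol) at 51%; this step's class, at -21.0 kcal/mol, is of the middle third; for related steps textbooks know this direction, the more downhill the earlier the saddle point, as the Hammond postulate. Eight of ten or more of the steps of this step's class keep within 9 points of its median; allow for as much on a next step of the class; less far the more downhill that next step is.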